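Bonds to make and bonds to weaken, read off `N#CC[N:7]=[N+:9]=[N-:1].COC[C:3]#[CH:5]>>COC[c:3]1[n:7](CC#N)[n:9][n:1][cH:5]1`: N7-C3 forms, N1-C5 forms, and N7-N9, N9-N1 and C3-C5 each survive with reduced order. The step drawn here, read from left to right, is a 1,3-dipolar cycloaddition of an azide to an alkyne.

Now the molecules, for later me. The left partner, `N#CC[N:7]=[N+:9]=[N-:1]`, is an azide. Its three nitrogens form a chain: N7 carries the carbon substituent, N9 is the middle atom with the formal plus charge, and N1 is the terminal atom with the formal minus charge. The group on N7 is a cyanomethyl group: a methylene carbon joined directly to N7, with the cyano group on that methylene. The cyano group therefore stands next to the reacting nitrogen's methylene and on no reacting atom itself.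

The other partner, `[CH:5]#[C:3]COC`, is a terminal alkyne. C3 is the internal alkyne carbon and C5 the terminal one, and C5 carries a hydrogen. On C3 there is a methoxymethyl group: a methylene joined to C3, then an ether oxygen, then a methyl group.

Watch the pairing. N7, the substituted end of the azide, goes to C3, the substituted end of the alkyne. N1, the bare end of the azide, goes to C5, the carbon with the hydrogen.

The product `COC[c:3]1[cH:5][n:1][n:9][n:7]1CC#N` is a triazole, a five-membered ring of three nitrogens and two carbons. Walking round it: C3, N7, N9, N1, C5, and back to C3. The cyanomethyl group now stands on ring nitrogen N7 and the methoxymethyl group on ring carbon C3, so the two substituents are on neighbouring ring atoms. C5 keeps its hydrogen, and N9 and N1 carry no substituent.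

Bond by bond: the triple bond drawn between C3 and C5 in the alkyne becomes a ring bond, and N7-N9 and N9-N1, drawn double in the azide, become ring bonds too. Nothing breaks outright: every bond of both partners is still there in the product, and no atom leaves.

Energies are electronic, at B3LYP-D3(BJ)/def2-SVP in the gas phase, counted from the complex of the two partners; how far a bond has come means the share made of its change in Wiberg bond order between the path's two ends. This step's barrier is 17.6 kcal/mol and its reaction energy -69.2 kcal/mol. The saddle point in numbers: N7-C3 2.20 Å (bond order 0.25) and N1-C5 2.18 Å (bond order 0.30). On the mean the two forming bonds have come 21% of their way at the saddle point; the 145 steps of its class computed alike show a median of 22%, eight of ten between 21% and 24%: this step lies at the lower edge of that span. Halved at the median of their reaction energies, -66.6 kcal/mol, these steps show a median of 21% at the saddle points of the more downhill half and of 22% in the other half: in this class the two halves do not part clearly; this step is of the more downhill half. Beside two other classes computed alike, from the most downhill on, each with its median reaction energy and the median of how far the bonds have come at its saddle points: this step's own class, 145 steps: -66.6 kcal/mol, 22%; 97 steps of the kind a transfer of two hydrogens from an amine borane to a carbonyl group: -15.3 kcal/mol, 38%; 54 steps of the kind an ester pyrolysis (syn elimination of an acid from a carboxylic or carbonic ester): +9.6 kcal/mol, 53%.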